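Let us start with what the two paths share. On the board we have diazoethane, `C[CH:4]=[N+:7]=[N-:3]`, and the alkyne `C[C:6]#[C:1]Cc1ccccc1`. Both paths use the same three atoms of the diazo unit: C4, which carries the methyl group, the central N7, and the terminal N3. The alkyne offers C6, with its methyl group, and C1, with its benzyl group. In both paths C4 and N3 each take one alkyne carbon, and the five-membered ring that results holds C4, N7, N3, C6 and C1. C4-N7 drops to a single bond, and the alkyne triple bond becomes the double bond of the ring. Both transition states, too, have the reacting atoms in a ring of five atoms.

The fork lies in which end of the alkyne meets which end of the diazo unit. On path 1, C4-C6 forms and N3-C1 closes the ring: `C[CH:4]=[N+:7]=[N-:3].C[C:6]#[C:1]Cc1ccccc1>>C[C@H:4]1[N:7]=[N:3][C:1](Cc2ccccc2)=[C:6]1C`. The product is `C[C:6]1=[C:1](Cc2ccccc2)[N:3]=[N:7][C@@H:4]1C`. On path 2 the alkyne carbons swap partners: C4-C1 forms and N3-C6 closes the ring, giving `CC1=C(Cc2ccccc2)[C@H](C)N=N1`. Path 1 puts the benzyl-bearing carbon on nitrogen, and path 2 puts the methyl-bearing carbon there.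

What stands open? How far has each new bond come at each transition state? How high is each barrier? And what differs between the two saddle points?

We need one convention for the bonds. Bond orders are Wiberg bond orders in the IAO basis and charges are IAO charges, at B3LYP-D3(BJ)/def2-SVP.

We take the pairing of C4 with C6 up to its transition state. C4-C6 has made 28% of its change in bond order at the transition state of path 1, and N3-C1 has made 22% of its change in bond order.

Now the other pairing, C4 with C1. C4-C1 has made 29% of its change in bond order at the transition state of path 2, and N3-C6 has made 23% of its change in bond order. For the position of these saddle points on their paths, the transition state is early in both paths.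

With both structures drawn, we turn to their heights. Unless something else is named, barriers are counted from the separated molecules and given in electronic energy, in the gas phase, at ωB97M-V/def2-TZVP//B3LYP-D3(BJ)/def2-SVP. Setting the two saddle points side by side on the board, going from path 1 to path 2 lowers the barrier in electronic energy above the separated molecules at ωB97M-V/def2-TZVP//B3LYP-D3(BJ)/def2-SVP in the gas phase by 1.5 kcal/mol, from 16.2 kcal/mol to 14.7 kcal/mol. As the verdict of the calculation, path 2 is favoured over path 1, of the paths computed.

Now, what sets the two transition states apart? We begin at the diazo end. The two paths are about the same in the charge on C4 and the charge on N3, all at the transition state.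

The alkyne carbons are where the two paths part. Take the alkyne carbon that meets C4, then the one that meets N3. The one pairing shows a charge of -0.08 e on C6 at the transition state of path 1 and a charge of -0.08 e on C1. The other pairing shows a charge of -0.10 e on C1 at the transition state of path 2 and a charge of -0.07 e on C6.

What about the two ring products? The reaction energy in electronic energy between the separate, relaxed molecules of the two sides at ωB97M-V/def2-TZVP//B3LYP-D3(BJ)/def2-SVP in the gas phase on path 1, -59.6 kcal/mol, and that on path 2, -60.3 kcal/mol, are about the same.

A final comparison goes on the board: the barrier in electronic energy above the separated molecules at B3LYP-D3(BJ)/def2-SVP in the gas phase on path 1, 13.1 kcal/mol, is higher than that on path 2, 11.2 kcal/mol.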